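The forecaster thought at once that methane would be a poor partner for this reaction. It reasoned that the carbon-hydrogen bond of methane is strong and nonpolar, and that methane should have neither a lone pair nor a low empty orbital to offer the double bond.

What has to change? The reactants are `C/[C:5](N)=[N:8]\C=O` and `[CH4:9]`, and the product is `C[C:5](N)([NH:8]C=O)[CH3:9]`. Between the two drawings C5-C9 forms, N8-H9 forms and C9-H9 breaks, while C5-N8 drops to a single bond. The four reacting atoms C5, N8, H9 and C9 make up a ring of four at the saddle point.

What did the forecaster make of that ring? The forecaster pictured a cramped arrangement in which the three changing bonds would overlap poorly. It concluded that an addition of this shape should carry a very high barrier.

Would the groups on the double bond help? The forecaster thought they would do little. It reasoned that the amino group on C5 and the formyl group on N8 would spread the pi system over the whole framework, so that C5 should take up a carbon less readily and N8 should take up a hydrogen less readily than in a simple imine. The forecaster assumed that this conjugation would be given up in the product. It also reasoned that the hydrogen of methane should not be acidic, so that the transfer to N8 would have little polar character.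

Where would the saddle point lie between the two sides? The forecaster judged that the bonds given up and the bonds made should roughly balance. From that it expected a central transition state. It expected C9-H9 to be stretched beyond its normal length there, and it expected N8-H9 to be still noticeably long.

How do the distances stand at the saddle point? The calculation gives 2.32 Å for C5-C9 and 1.23 Å for N8-H9 and 1.50 Å for C9-H9 at the transition state.

How far has each bond changed there? A word on the quantities: the charges are IAO charges and the bond orders are of Wiberg's kind, in the IAO basis, at B3LYP-D3(BJ)/def2-SVP on the data set's geometries. The calculation gives a bond order of 0.31 for C5-C9 at the transition state, a bond order of 0.48 for N8-H9 and a bond order of 0.31 for C9-H9. For the fourth bond of the ring it gives a bond order of 1.01 for C5-N8. On the shares of change: C5-C9 stands at 31% of its change in bond order, and C9-H9 stands at 69% of its change in bond order. For the bond to nitrogen, N8-H9 stands at 53% of its change in bond order. On the carbon-carbon bond and the bond of methane: C9-H9 is further along than C5-C9 at the transition state. For the average, the three forming and breaking bonds have made 51% of their change in bond order on average at the transition state.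

How is the charge spread over the ring? The calculation puts a charge of -0.70 e on C9 and a charge of 0.28 e on H9. On the other two ring atoms it puts a charge of -0.46 e on N8 and a charge of 0.39 e on C5.

How high is the barrier? On the convention: barriers are counted from the separate reactants, each as the data set optimised it on its own; unless something else is named they are given in electronic energy, in the gas phase, at B3LYP-D3/TZVP. The RGD1 data set gives the energies, at B3LYP-D3/TZVP; ours, on the set's geometries, are the bond orders and charges, at B3LYP-D3(BJ)/def2-SVP; the set assigned the saddle point to this reaction with a trained classifier, and it reports no path followed from it at a DFT level. The calculation gives a barrier in electronic energy at B3LYP-D3/TZVP in the gas phase (above the separate reactants, each as the data set optimised it on its own) that comes to 74.9 kcal/mol.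

How do the two sides compare in energy? The calculation gives a -7.8 kcal/mol reaction energy in electronic energy at B3LYP-D3/TZVP in the gas phase (between the molecules of the two sides, each as the data set optimised it on its own). For the way back it gives an 82.7 kcal/mol reverse barrier in electronic energy at B3LYP-D3/TZVP in the gas phase (above the product as the data set optimised it on its own). At this level the addition lies on the downhill side of the rough balance that the forecaster expected.

What became of the forecast, item by item? On the barrier: the blind forecast of 75.0 kcal/mol for the barrier in electronic energy at B3LYP-D3/TZVP in the gas phase (above the separate reactants, each as the data set optimised it on its own) came out 0.1 kcal/mol too high, which counts as a hit.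

On the place of the saddle point: the blind forecast that the transition state would be central holds: this is a central transition state.

On the bond to nitrogen: the blind forecast of 1.35 Å for N8-H9 at the transition state came out 0.12 Å too long, which counts as a hit.

On the bond of methane: the forecast of 1.45 Å for C9-H9 came out 0.05 Å too short, which counts as a hit.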